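If one saddle point links these two structures, how can its barrier be several different numbers?

Let us start from the drawing and take the numbers in their turn. Here is the reaction as drawn: `CC(C)Cc1cn[c:6]([O:9]/[CH:7]=[N:3]/C)nc1>>CC(C)Cc1cn[c:6]([N:3](C)[CH:7]=[O:9])nc1`. Look at the left side. C6 belongs to a six-membered ring and has a ring nitrogen on each side. An isobutyl group stands across the ring from C6. C6 also carries O9, and O9 is bonded to C7. C7 bears one hydrogen and a double bond to N3, and N3 carries a methyl group. Now look at the right side. N3 sits on C6 and keeps its methyl group, while C7 is still bonded to both N3 and O9. Comparing the two sides, C6-N3 forms and C6-O9 breaks. C7-N3 drops to a single bond, and O9-C7 rises to a double bond.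

As drawn, from left to right, this step is a Chapman rearrangement.

That leaves three open questions. How high is the saddle point between the two ends? How far does that figure move when the energy method changes on the same geometries? And where does the step end?

A height needs a convention: unless something else is named, an energy here is an electronic energy at ωB97M-V/def2-TZVP on geometries from B3LYP-D3(BJ)/def2-SVP in the gas phase and a barrier is counted from the reactant at its lowest located minimum. On that footing, the step has a 36.8 kcal/mol barrier in electronic energy above the reactant at its lowest located minimum at ωB97M-V/def2-TZVP//B3LYP-D3(BJ)/def2-SVP in the gas phase.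

Now keep the structures untouched and change only the method that assigns them an energy. With the saddle point and the minima on both sides kept as optimised at B3LYP-D3(BJ)/def2-SVP, the barrier in electronic energy above the reactant at its lowest located minimum in the gas phase comes to 35.3 kcal/mol at B3LYP-D3(BJ)/def2-SVP, 38.8 kcal/mol at M06-2X/6-311+G(d,p), 39.2 kcal/mol at M06-2X/6-31G(d), 36.3 kcal/mol at ωB97X-D/6-311+G(d,p) and 36.8 kcal/mol at ωB97M-V/def2-TZVP. So for this step the saddle point stays the same, and each figure belongs to the method named beside it.

Two of these figures can also be read as shifts from the method that produced the geometries. Set against B3LYP-D3(BJ)/def2-SVP, M06-2X/6-311+G(d,p)//B3LYP-D3(BJ)/def2-SVP raises the barrier, counted from the reactant at its lowest located minimum, by 3.5 kcal/mol; both barriers are in electronic energy in the gas phase. In the same way, set against B3LYP-D3(BJ)/def2-SVP, M06-2X/6-31G(d)//B3LYP-D3(BJ)/def2-SVP raises the barrier, counted from the reactant at its lowest located minimum, by 3.9 kcal/mol; both barriers are in electronic energy in the gas phase.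

The last question is where the step leads. The step has a reaction energy that comes to -15.8 kcal/mol in electronic energy between the minima at the two ends of the path at ωB97M-V/def2-TZVP//B3LYP-D3(BJ)/def2-SVP in the gas phase. The path also shows a reaction energy that comes to -19.6 kcal/mol in electronic energy between the minima at the two ends of the path at B3LYP-D3(BJ)/def2-SVP in the gas phase.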